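`O=[C:3]=[CH:4]Cl.CC(C)(C)OC[CH:7]=[O:2]`

Two bonds have to be made and two others have to give up their double-bond character, all among the labelled atoms C3, C4, C7 and O2: `O=[C:3]=[CH:4]Cl.CC(C)(C)OC[CH:7]=[O:2]>>CC(C)(C)OC[C@H:7]1[C@H:4](Cl)[C:3](=O)[O:2]1`. As drawn, from left to right, this step is a [2+2] cycloaddition of a ketene with a carbonyl compound to a beta-lactone.

The new bonds are C4-C7 and C3-O2. C4-C7 forms between one carbon of each molecule, and C3-O2 forms between the central carbon of the ketene and the aldehyde oxygen. C4-C3 drops to a single bond, and C7-O2 drops to a single bond. No atom leaves either molecule.

The ketene is a chain of an oxygen without a label, C3 and C4. C3 carries two double bonds, one to that oxygen and one to C4, and it has no hydrogen. The double bond to the unlabelled oxygen stays as drawn on both sides of the arrow. C4 carries one hydrogen and one chlorine.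

In the aldehyde, C7 carries O2 by a double bond, one hydrogen and a methylene group. That methylene group is joined to an ether oxygen, and this oxygen carries a tert-butyl group. None of the atoms in this side chain has a label, and none of their bonds changes. Both reactants are neutral, and no formal charge is drawn on any atom of either reactant or of the product.

The product holds one new four-membered ring, made of C3, C4, C7 and O2. In it C3 bears the unlabelled oxygen as a carbonyl group, C4 bears the chlorine and its hydrogen, and C7 bears its hydrogen and the side chain. C4 and C7 are drawn as stereocentres, each with a defined configuration.

B3LYP-D3(BJ)/def2-SVP for energies, geometries and harmonic frequencies alike, ideal gases at 298.15 K and 1 atm each; in this class two molecules meet at the saddle point, and barriers count from the separated molecules. A Gibbs free energy of activation adds to the electronic barrier the changes in zero-point energy, thermal enthalpy and, times minus the temperature, entropy. This reaction's barrier: 11.6 kcal/mol in electronic energy, 26.0 kcal/mol in free energy; the correction is +14.4 kcal/mol. By itself the entropy term is +13.4 kcal/mol: two molecules that moved freely are one unit at the saddle point, and that motion is now vibration. 380 reactions of the class are counted: their median correction is +14.2 kcal/mol, and four of five run from +13.6 kcal/mol to +15.1 kcal/mol; here it lies inside that range. Adding 14.2 kcal/mol to the electronic barrier of each of these reactions gave the one in free energy to within 0.9 kcal/mol in at least four cases in five: the margin to keep. 11.6 kcal/mol plus 14.2 kcal/mol makes 25.8 kcal/mol; computed: 26.0 kcal/mol; the gap, 0.2 kcal/mol, lies inside the margin.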